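Start with what you can read off the drawing, the groups that sit on or next to the reacting atoms: `O=[C:2]=[CH:5]F.CC(C)(C)[CH:3]=[O:7]>>CC(C)(C)[C@H:3]1[C@H:5](F)[C:2](=O)[O:7]1`. The step drawn here, read from left to right, is a [2+2] cycloaddition of a ketene with a carbonyl compound to a beta-lactone.

Take the left-hand molecule. What do you see at C5? A fluorine, a hydrogen and a double bond to C2. And at C2? This is the middle carbon of the ketene: it has a double bond to C5 on one side, a double bond to an unlabelled oxygen on the other, and no further substituent. So the ketene brings two neighbouring reacting carbons, and the fluorine stands on C5.

Now the aldehyde. C3 is its carbonyl carbon, with a hydrogen on it and a double bond to O7. What stands next to C3? A tert-butyl group, whose central carbon carries three methyl groups and is joined to C3 by a single bond. O7 carries nothing beyond its bond to C3.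

Which bonds have to change? Two bonds form, and each joins one molecule to the other. C5-C3 is a new carbon-carbon bond, from the fluorine-bearing carbon of the ketene to the aldehyde carbon. C2-O7 is a new carbon-oxygen bond, from the middle carbon of the ketene to the aldehyde oxygen. Does anything break? No bond breaks: C5-C2 drops to a single bond, and C3-O7 drops to a single bond. The double bond from C2 to the unlabelled oxygen stays as drawn.

What is new in the product? A four-membered ring of C2, C3, C5 and O7, with a carbonyl group at C2. C3 now bears the tert-butyl group and a hydrogen, C5 bears the fluorine and a hydrogen, and each of these two ring carbons is a stereocentre as drawn.

In this class two molecules meet at the saddle point; level, geometries and harmonic frequencies: B3LYP-D3(BJ)/def2-SVP; ideal gases, 298.15 K, 1 atm each; barriers count from the separated molecules. The Gibbs free energy of activation is the electronic barrier plus the changes in zero-point energy and thermal enthalpy, plus the entropy term, which is minus the temperature times the change in entropy. This reaction's barrier: 7.2 kcal/mol in electronic energy, 21.2 kcal/mol in free energy; the correction is +14.0 kcal/mol. Two molecules become one unit at the saddle point, so free motion turns into vibration: the entropy term alone comes to +13.0 kcal/mol. Over 380 counted reactions of the class: a median of +14.2 kcal/mol, +13.6 kcal/mol to +15.1 kcal/mol for four in five; here it lies inside that range. Adding 14.2 kcal/mol to the electronic barrier of each of these reactions gave the one in free energy to within 0.9 kcal/mol in at least four cases in five: the margin to keep. Here: 7.2 kcal/mol plus 14.2 kcal/mol makes 21.4 kcal/mol, against 21.2 kcal/mol computed: 0.2 kcal/mol apart, inside the margin.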